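`C[c:2]1[c:7](O)[n:6]o[c:4]1N`

Student: Two isoxazoles close the same C4-N6 bond and differ only in the group on C4; what does that one change do to the barrier?

Tutor: Start with what the drawings show. The amino member is `C[c:2]1[c:7](O)[n:6]o[c:4]1N` and the methyl member is `C[c:4]1o[n:6][c:7](O)[c:2]1C`. Each is a five-membered ring made of C4, the ring oxygen, N6, C7 and C2. C7 bears a hydroxy group and C2 bears a methyl group in both. The group that varies stands on C4 itself, an atom that takes part in the new bond. In the step, `C[c:2]1[c:7](O)[n:6]o[c:4]1N>>C[C:2]1=[C:7](O)[N:6]2O[C:4]21N` for the amino member, C4-N6 forms across the ring. In the product, C4 is joined to the ring oxygen, to N6, to C2 and to its own substituent, and it is shared by a three-membered and a four-membered ring.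

Before any number, here is how somebody with only the drawings argued. The forecaster reasoned that the barrier would depend on how the group on C4 supports the flat reactant compared with the pyramidal transition state. The forecaster judged the methyl group to be a spectator that would care little about the shape at C4. The forecaster thought that the lone pair of the amino group would conjugate into the ring only while C4 stays planar. It reasoned that this conjugation would be switched off on the way to the transition state. The amino group should then stabilise the reactant more than the transition state, and the forecaster expected the methyl member to have the lower barrier by a moderate margin.

A word on conventions: unless something else is named, an energy here is an electronic energy at ωB97M-V/def2-TZVP on geometries from B3LYP-D3(BJ)/def2-SVP in the gas phase, and a barrier is counted from the minimum at the reactant end of the path. On the order of the two barriers, the blind forecast that the methyl member would have the lower barrier does not hold: the barrier in electronic energy above the minimum at the reactant end of the path at ωB97M-V/def2-TZVP//B3LYP-D3(BJ)/def2-SVP in the gas phase for the amino member, 72.8 kcal/mol, is lower than that for the methyl member, 89.7 kcal/mol. The blind forecast of 4.0 kcal/mol for the gap by which the methyl member would lie below the other, both barriers taken in electronic energy above the minimum at the reactant end of the path at ωB97M-V/def2-TZVP//B3LYP-D3(BJ)/def2-SVP in the gas phase, came out 20.9 kcal/mol too large. Stated from one member to the other, the barrier in electronic energy above the minimum at the reactant end of the path at ωB97M-V/def2-TZVP//B3LYP-D3(BJ)/def2-SVP in the gas phase of the amino member lies 16.9 kcal/mol below that of the methyl member.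

Now look at each transition state in turn. For what follows, the charges are IAO charges and the bond orders are of Wiberg's kind, in the IAO basis, at B3LYP-D3(BJ)/def2-SVP. On the reacting atoms, the two members are about the same in the charge on C4 and the charge on N6, all at the transition state. As for the place along the path, the transition state of the methyl member is early, while the transition state of the amino member is central. Then ask where the step ends: the reaction energy in electronic energy between the minima at the two ends of the path at ωB97M-V/def2-TZVP//B3LYP-D3(BJ)/def2-SVP in the gas phase for the amino member, 64.7 kcal/mol, is lower than that for the methyl member, 66.4 kcal/mol.

Finally, the barriers at the level of the geometries themselves. The amino member has a barrier of 75.9 kcal/mol in electronic energy above the minimum at the reactant end of the path at B3LYP-D3(BJ)/def2-SVP in the gas phase for the amino member. The methyl member comes to a barrier of 93.4 kcal/mol in electronic energy above the minimum at the reactant end of the path at B3LYP-D3(BJ)/def2-SVP in the gas phase for the methyl member.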